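The diene `CC(=O)O/[CH:4]=[CH:7]/[CH:3]=[CH2:9]` carries an acetoxy group on its terminal carbon C4: the oxygen is bonded directly to C4, which also bears one hydrogen. Next along the chain come C7 and C3, and the other terminus, C9, is a methylene end. The partner `CN1C(=O)[CH:6]=[CH:8]C1=O` offers the double bond C6-C8, and each of these two carbons is bonded to a carbonyl carbon of a five-membered ring with a methyl group on its nitrogen. The whole change is `CC(=O)O/[CH:4]=[CH:7]/[CH:3]=[CH2:9].CN1C(=O)[CH:6]=[CH:8]C1=O>>CC(=O)O[C@@H:4]1[CH:7]=[CH:3][CH2:9][C@@H:6]2C(=O)N(C)C(=O)[C@H:8]12`. Two bonds form, C9-C6 and C4-C8. C3-C7 rises to a double bond, while C9-C3, C7-C4 and C6-C8 each drop to a single bond. In the product, C4, C7, C3, C9, C6 and C8 make a six-membered ring, fused to the five-membered ring along C6-C8. On either path the reacting atoms form a ring of six atoms at the transition state.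

Both paths change exactly these bonds, and they go by different names: the endo path leads to `CC(=O)O[C@@H:4]1[CH:7]=[CH:3][CH2:9][C@@H:6]2C(=O)N(C)C(=O)[C@@H:8]21`, the exo path to `CC(=O)O[C@H:4]1[CH:7]=[CH:3][CH2:9][C@@H:6]2C(=O)N(C)C(=O)[C@H:8]12`. The two products share their connectivity and differ in the configuration at C4 relative to C6 and C8. What tells the two paths apart, with the bonds alike? The forecaster reasoned that the two carbonyl groups would settle the matter. On the endo path the carbonyl carbons should lie close to the developing pi system at C7 and C3. That in-phase contact should stabilise the transition state, and it should be absent on the exo path. A rigid ring holding both carbonyls coplanar with the alkene should make the contact strong. The acetoxy group on C4 should meet the ring of the dienophile without serious collision on the endo approach, and the exo path should gain no compensating relief. The forecaster expected that the endo transition state would lie clearly below the exo one by a definite margin.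

Unless something else is named, an energy here is an electronic energy at ωB97M-V/def2-TZVP on geometries from B3LYP-D3(BJ)/def2-SVP in the gas phase, and a barrier is counted from the separated molecules. The blind forecast that the endo path would have the lower barrier holds: the barrier in electronic energy above the separated molecules at ωB97M-V/def2-TZVP//B3LYP-D3(BJ)/def2-SVP in the gas phase on the exo path, 12.3 kcal/mol, is higher than that on the endo path, 8.4 kcal/mol. As to the size of the gap, the blind forecast of 2.5 kcal/mol for the gap by which the endo path would lie below the other, both barriers taken in electronic energy above the separated molecules at ωB97M-V/def2-TZVP//B3LYP-D3(BJ)/def2-SVP in the gas phase, came out 1.4 kcal/mol too small, which counts as a hit. Set side by side, the barrier in electronic energy above the separated molecules at ωB97M-V/def2-TZVP//B3LYP-D3(BJ)/def2-SVP in the gas phase of the endo path lies 3.9 kcal/mol below that of the exo path. The endo path is favoured over the exo path, of the paths computed. The fork extends to the product side, where the reaction energy in electronic energy between the separate, relaxed molecules of the two sides at ωB97M-V/def2-TZVP//B3LYP-D3(BJ)/def2-SVP in the gas phase on the endo path, -50.8 kcal/mol, is lower than that on the exo path, -48.5 kcal/mol.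

What do the two saddle points look like? Charges are IAO charges and bond orders are Wiberg bond orders in the IAO basis, at B3LYP-D3(BJ)/def2-SVP. The transition state is early in both paths. Across the four carbons that make the new bonds, the two paths are about the same in the mean share of their change in bond order that the two forming bonds have made, the charge on C9, the charge on C4, the charge on C6 and the charge on C8, all at the transition state. One quantity separates the two structures: the synchronicity at the exo transition state, 0.86, is larger than that at the endo transition state, 0.78. The barriers also stand at the level of the geometries themselves, where the barrier in electronic energy above the separated molecules at B3LYP-D3(BJ)/def2-SVP in the gas phase on the endo path, 0.8 kcal/mol, is lower than that on the exo path, 4.7 kcal/mol.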